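Take the reactant end of the path, where every bond still stands as drawn. The reaction is `C[N-:5][N:4]([CH:7]=[NH2+])[CH3:3]>>C/[N:5]=[N:4]\[CH:7](N)[CH3:3]`. In the reactant, N4 is bonded to three atoms: N5, the methyl carbon C3 and C7. C7 carries one hydrogen and a double bond to a nitrogen with a formal positive charge, and N5 carries a methyl group of its own and a formal negative charge. On the product side, C3 is bonded to C7, N4 and N5 share a double bond, the nitrogen on C7 has become an amino group, and no formal charge remains. The methyl group on N5 stays where it is. Reading the two sides against each other, C7-C3 forms, C3-N4 breaks, and N4-N5 rises to a double bond, so the methyl carbon C3 moves from N4 to its neighbour C7.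

In the calculation the transition state holds a ring of three atoms, C3, N4 and C7, and N4-N5 lies outside it. The drawing settles which atoms change partners. It leaves open how high the climb goes, where the transition state falls, and how the changes at C3 are spaced along the path. For the energies that come, barriers are counted from the minimum at the reactant end of the path; unless something else is named they are given in electronic energy, in the gas phase, at B3LYP-D3(BJ)/def2-SVP. For the bonds, by bond order is meant the Wiberg bond order in the IAO basis.

Where on the path does the transition state fall? The transition state comes at 43% of the stretch of the path in which the bonds change. Judged by how far the bond changes have come, the transition state is central. At this saddle point the bonds to read are C7-C3 and C3-N4. 43% into the stretch of the path in which the bonds change, the electronic energy at B3LYP-D3(BJ)/def2-SVP in the gas phase stands at 45.6 kcal/mol above the minimum at the reactant end of the path; C7-C3 is 2.30 Å long (bond order 0.28), C3-N4 is 2.07 Å long (0.36).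

How high is the climb to it? The calculation assigns the transition state a 45.6 kcal/mol barrier in electronic energy above the minimum at the reactant end of the path at B3LYP-D3(BJ)/def2-SVP in the gas phase. On the same geometry the figure becomes a 48.3 kcal/mol barrier in electronic energy above the minimum at the reactant end of the path at ωB97M-V/def2-TZVP//B3LYP-D3(BJ)/def2-SVP in the gas phase. The path runs in one stage.

C7-C3 and C3-N4 share the atom C3. Do these two bonds change in step, or one after the other? Along the path C7-C3 lags behind C3-N4. C3-N4 reaches half of its change at 33% of the stretch of the path in which the bonds change, and C7-C3 reaches half of its change at 59% of that stretch.

Then look again at C3 and its two partners, C7 and N4. 74% into the stretch of the path in which the bonds change, the electronic energy at B3LYP-D3(BJ)/def2-SVP in the gas phase stands at 30.7 kcal/mol above the minimum at the reactant end of the path; C7-C3 is 2.02 Å long (bond order 0.70), C3-N4 is 2.27 Å long (0.08). At 74% of that stretch the path is not yet at its end: the energy there lies 42.7 kcal/mol above the minimum at the product end of the path. The calculation closes with a reaction energy of -12.0 kcal/mol in electronic energy between the minima at the two ends of the path at B3LYP-D3(BJ)/def2-SVP in the gas phase.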